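In `[H]/N=C(/[C:8](N)=[O:2])[CH:6]([C:4]#N)[NH2:3]>>[H]/N=C([C:8](N)([OH:2])[C:4]#N)\[CH:6]=[N:3]\[H]` the bonds to be made are C8-C4 and O2-H3, and the bonds to be broken are C6-C4 and N3-H3. In this step a carbon-carbon bond forms, a hydrogen-oxygen bond forms, a carbon-carbon bond breaks, a hydrogen-nitrogen bond breaks, a carbon-nitrogen single bond becomes a double bond and a carbon-oxygen double bond becomes a single bond; the steps of its class, steps that start from one molecule, taken from a public data set and computed anew, all share this pattern of bonds between the same elements. For the class it counts which bonds change and which of them share an atom, nothing else in the molecule; no member has more than 10 non-hydrogen atoms. The reactant is an open chain. Its middle carbon, which carries no label, bears an imine nitrogen with one hydrogen and is bonded to C8 on one side and to C6 on the other. C8 is the carbonyl carbon of a primary amide: it holds O2 by a double bond and bears an amino group. C6 is a saturated carbon with one hydrogen; it bears the cyano group through C4 and the amino nitrogen N3, which holds two hydrogens, H3 among them. In this step the cyano group passes from C6 to C8, attached through C4 in both molecules, and H3 passes from N3 to O2. At the saddle point the reacting atoms C8, O2, H3, N3, C6 and C4 form a ring of six atoms. The product is again an open chain, with a new hydroxyl group at O2 and a new imine at C6. C8 now has four single bonds, to the hydroxyl oxygen, the amino nitrogen, the cyano carbon and the middle carbon, and N3 bears one hydrogen. Electronic energies in the gas phase, barriers from the minimum at the reactant end of the path; both levels on geometries from B3LYP-D3(BJ)/def2-SVP. 51.7 kcal/mol at B3LYP-D3(BJ)/def2-SVP, 54.8 kcal/mol at ωB97M-V/def2-TZVP: this step's barrier moves by +3.1 kcal/mol between the two. Eight of ten of the 60 steps of its class computed alike show a move between +2.3 kcal/mol and +8.0 kcal/mol, with a median of +4.8 kcal/mol: this step lies inside that span. A next step of this class computed alike: its barrier at B3LYP-D3(BJ)/def2-SVP plus the class's median, give or take 3.2 kcal/mol, is what to expect at ωB97M-V/def2-TZVP: it held in eight of ten or more of these steps. On this step itself the barrier at B3LYP-D3(BJ)/def2-SVP lies 3.1 kcal/mol from the one at ωB97M-V/def2-TZVP; the median added brings it to 56.5 kcal/mol, 1.7 kcal/mol away: within the allowance. This step belongs to the 60 steps counted.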